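`Cc1ccccc1[S:5][CH:6]1[CH2:1][CH2:9][N:8]([C:2](c2ccc(N)nc2)=[O:3])[CH2:7][CH2:4]1`

At the far end of the drawing a methyl group sits on a benzene ring, and the ring carbon next to it carries S5. S5 is bonded to C6, and C6 is a member of a saturated ring that runs on through C1, C9, N8, C7 and C4 and closes back on C6. From the opposite end, an amino group sits on a pyridine ring, and that ring is bonded to the carbonyl carbon C2, which holds O3 and is bonded to N8. The moving part is the saturated ring, C1-C9-N8-C7-C4-C6, with C6 and N8 at opposite corners and the aromatic groups outside it. The step is a piperidine ring leaving its chair. The chair is the one in which S5 on C6 is equatorial. The source of coordinates and energies is the neural network potential OrbMol v2.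

The forecaster, shown only the drawing and the motion, began from the familiar cost of taking a saturated ring of this kind out of its chair, with a crest and a twist-boat at the usual heights for the parent ring. N8 was taken as the main modifier, held close to flat by its amide bond to C2, with torsions already strained in the chair and eclipsing at that end cheaper than at a ring carbon. The chair therefore lost a little of its advantage, which lowered crest and end point alike, although the forecaster kept the gain modest, as the amide had to stay conjugated and C7 and C9 met the carbonyl oxygen and the pyridine ring. The sulfur on C6 started in the comfortable position, and its long bonds to carbon and its small angle kept its bulk away from the ring, at a trifling cost in the twist-boat. The tolyl group was free to rotate away, and the aminopyridine carbonyl group, remote from C6, acted only through N8. The forecast was a barrier just below the parent value and a twist-boat at about the parent height.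

The potential aims to copy ωB97M-V/def2-TZVPD. The two minima are a chair and a twist-boat. The total pucker of the ring is 0.57 Å in the chair, 0.60 Å at the transition state and 0.78 Å in the twist-boat. Gas-phase electronic energy is meant, measured from the first minimum. The path out of the chair crosses an 8.2 kcal/mol barrier. The path began from one initial conformer. The step ends 5.5 kcal/mol above its start, and the twist-boat holds a return barrier of 2.7 kcal/mol. In the chair the sum of the three bond angles at N8 is about 355°, at the transition state 358°, in the twist-boat about 355°. The twist about N8-C2 (zero when flat) is about 15° in the transition structure. Set against the forecast, the verdicts are these. For the barrier the guess stood at 10.0 kcal/mol, 1.8 kcal/mol too high. On the end minus the start the forecaster gave 5.0 kcal/mol, which is 0.5 kcal/mol too low. Other ways out of this chair, and the other chair, were not computed.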